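Two bonds have to break in `O=[N+]([O-])c1ccc([C:6]2=[CH:1][C@H:7]3[O:4][C:2](=O)[C@:11]2(Cl)[CH:9]=[CH:3]3)cc1>>O=[C:2]=[O:4].O=[N+]([O-])c1ccc(-[c:6]2[c:11](Cl)[cH:9][cH:3][cH:7][cH:1]2)cc1`: C11-C2 and C7-O4. No bond forms between atoms that were apart.

As drawn, from left to right, this step is a retro-Diels-Alder loss of carbon dioxide from the bicyclic adduct of a 2-pyrone and an alkyne.

What is the reactant? It is a bicycle with two bridgehead carbons, C7 and C11, joined by three bridges of two atoms each: C1 and C6, C3 and C9, O4 and C2. Any two of these bridges make a six-membered ring with the bridgeheads. The bridge of O4 and C2 is a cyclic ester, with a carbonyl oxygen on C2. The other two bridges each hold a carbon-carbon double bond, C6-C1 and C9-C3.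

What sits on the reacting atoms? C11 carries a chlorine and C6 carries a para-nitrophenyl group. C7, C1, C3 and C9 carry one hydrogen each.

What departs? With C11-C2 and C7-O4 broken, the bridge of C2 and O4 leaves as carbon dioxide. O4-C2 rises to a double bond, and C2 now stands between two doubly bonded oxygens.

What remains of the bicycle? C6, C1, C7, C3, C9 and C11 make up a benzene ring. C11-C9, C11-C6, C3-C7 and C7-C1 are drawn single in the reactant, C6-C1 and C9-C3 double, and each of them is a ring bond of that benzene in the product. The chlorine and the para-nitrophenyl group stand on neighbouring ring carbons, C11 and C6, giving a biaryl.

Every structure stays as optimised in the gas phase; a solvent model changes the energy alone; all barriers rest on electronic energies from B3LYP-D3(BJ)/def2-SVP; the zero of every barrier is the reactant at its lowest located minimum. From the gas phase to a conductor-like polarizable continuum model of acetonitrile this step's barrier goes from 13.0 kcal/mol to 12.7 kcal/mol: the change of medium shifts the barrier by -0.3 kcal/mol. Among the steps counted for the class, 367 in all, the shift of the barrier has -1.0 kcal/mol as its median and -1.8 kcal/mol to -0.2 kcal/mol as the span of eight in ten; this step is one of the counted; it lies within that span. With a further step of the class in view, take 1.0 kcal/mol off its barrier in the gas phase to estimate the one in the conductor-like model of acetonitrile, plus or minus 0.8 kcal/mol, the farthest that the span runs from its median; such a margin leaves the continuum model's own error aside; more than half of the median shift is margin here (0.8 kcal/mol of 1.0 kcal/mol): the direction carries to a further step, the size much less so. Worked through for this step, 13.0 kcal/mol less 1.0 kcal/mol equals 12.0 kcal/mol; the calculation in the conductor-like model of acetonitrile gives 12.7 kcal/mol, a distance of 0.7 kcal/mol, inside the margin; the barrier in the gas phase, left as it is, lies 0.3 kcal/mol from the value computed in the conductor-like model of acetonitrile: nearer than the rule's estimate.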